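In the step `O=[C:9]1[CH:2]=[C:6](C(F)(F)F)[C@@H:8]1c1ccoc1>>O=[C:9]=[CH:2]/[C:6](C(F)(F)F)=[CH:8]/c1ccoc1`, which bonds change, between which labelled atoms, and what stands on those atoms at each end?

C6 carries the trifluoromethyl group, C8 carries one hydrogen and a furan ring, C2 carries one hydrogen, and C9 is the carbonyl carbon. The step drawn here, read from left to right, is an electrocyclic ring opening of a cyclobutenone to a vinylketene.

The ring of the reactant has four members, all of them carbon. Its atoms run C9, C2, C6, C8 and back to C9. C9 holds the oxygen of the carbonyl group, and that oxygen stands outside the ring. C2 and C6 share the one carbon-carbon double bond of the ring, and C2 links this double bond to the carbonyl carbon. C8 is the one saturated ring atom and the stereocentre of the reactant, as the drawing marks it. It joins C6, the double-bond carbon with the trifluoromethyl group, to the carbonyl carbon C9. The furan ring is attached to C8 through a furan carbon that has no bond to the furan oxygen.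

The single bond C9-C8 breaks, and the four-membered ring is lost with it. C9-C2 rises to a double bond. C2-C6 drops to a single bond. C6-C8 rises to a double bond. The product is an open chain in which C9 now bears two double bonds, one to oxygen and one to C2, while C8 bears its hydrogen and the furan ring on a new double bond to C6 and is a stereocentre no more.

In this class one molecule passes through the saddle point; level, geometries and harmonic frequencies: B3LYP-D3(BJ)/def2-SVP, gas phase; both barriers count from the minimum at the reactant end of the path. Added here is the change in zero-point energy, the energy that a molecule's vibrations keep even at absolute zero. In electronic energy 19.6 kcal/mol, with zero-point energy 18.0 kcal/mol: this reaction's correction comes to -1.6 kcal/mol. Four in five of 96 counted reactions of the class show a correction from -1.8 kcal/mol to -1.4 kcal/mol, median -1.6 kcal/mol. Taking 1.6 kcal/mol off the electronic barrier of each of these reactions gave the one with zero-point energy to within 0.2 kcal/mol in at least four cases in five: the margin to keep. For this reaction the median correction gives 18.0 kcal/mol, the computed barrier 18.0 kcal/mol: a gap of 0.0 kcal/mol, inside the margin.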